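The 2-furyl member reacts as `c1coc([C:8]#[C:3][CH2:1][O:7][CH:6]=[CH2:2])c1>>c1coc([C:8]([CH2:2][CH:6]=[O:7])=[C:3]=[CH2:1])c1`, and the chloro member reacts as `Cl[C:8]#[C:3][CH2:1][O:7][CH:6]=[CH2:2]>>Cl[C:8]([CH2:2][CH:6]=[O:7])=[C:3]=[CH2:1]`. Read from left to right, both reactions drawn here are of one class: each is a propargyl Claisen-type [3,3]-sigmatropic rearrangement to an allene.

Both reactants carry the same backbone, and the same bonds change in both. A vinyl group, C2 and C6, sits on the ether oxygen O7; O7 is joined to the methylene carbon C1; C1 is joined to the alkyne carbon C3; and C3 is triple-bonded to C8. The new bond C2-C8 forms between the terminal vinyl carbon and the outer alkyne carbon, and O7-C1 breaks. Along the chain, C6-O7 rises to a double bond, C2-C6 drops to a single bond, C1-C3 rises to a double bond, and C3-C8 drops to a double bond. The atoms C2, C6, O7, C1, C3 and C8 make up the ring of six reacting atoms in the transition state. The one group that differs stands on C8, an atom that gains a bond: in the 2-furyl member it is a furan ring of five atoms, linked through the ring carbon next to its oxygen, and in the chloro member it is a single chlorine atom. Each product is both an aldehyde and an allene: C6 and O7 form the aldehyde, C2 is a methylene linking C6 to C8, and C8, C3 and C1 form the allene, with C1 as its terminal methylene and the differing group on C8.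

Which barrier is the lower is said only for gaps over 1.0 kcal/mol; one set of geometries, from B3LYP-D3(BJ)/def2-SVP, serves both kinds of energy, and the harmonic frequencies come from there too; the barriers are given at B3LYP-D3(BJ)/def2-SVP, in the gas phase, all of them; a barrier means, for both members, the height above the reactant at its lowest located minimum; the zero-point-corrected energy is the electronic energy plus the zero-point energy of the harmonic vibrations. The 2-furyl member's barrier stands at 28.3 kcal/mol and the chloro member's at 27.2 kcal/mol in electronic energy: the chloro member has the lower barrier, by 1.1 kcal/mol. In the zero-point-corrected energy the barrier is 26.3 kcal/mol for the 2-furyl member and 25.7 kcal/mol for the chloro member: 0.6 kcal/mol apart, and so too close to call. Going from electronic energy to the zero-point-corrected energy, the barrier of the 2-furyl member moves by -2.0 kcal/mol, that of the chloro member by -1.5 kcal/mol; the chloro member's barrier less the 2-furyl member's makes a gap of -1.1 kcal/mol before the change and of -0.6 kcal/mol after, a move of 0.5 kcal/mol. For the 80 pairs counted in this class, which 55 reactions make up, the sizes of the moves have these medians: 2.0 kcal/mol for a barrier, 0.2 kcal/mol for a gap; for eight of ten gaps the move is 0.4 kcal/mol or less; of the 65 pairs with a called gap in electronic energy the order is the same in the zero-point-corrected energy for 64, the other way round for none and too close to call for 1; this pair is among those counted. As for a further pair of this class, the estimate of the gap in the zero-point-corrected energy is the gap in electronic energy, to within 0.4 kcal/mol in eight cases of ten; the barriers themselves move at least twice as far: 2.0 kcal/mol in the median against 0.2 kcal/mol; these numbers are on the change of the kind of energy alone, not on how true the harmonic treatment is. Here the gap moves by 0.5 kcal/mol, which is beyond the allowance of 0.4 kcal/mol; the pair's order, called in electronic energy, comes too close to call in the zero-point-corrected energy.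

How often such an estimate holds was counted on some computed cases of the class; for further cases it may hold less often.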